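I am looking at `CCC1=[C:10](C(=O)OC)[C@H:1]2[N:7]=[N:6][C@:9]1(C)[N:2]=[N:8]2>>CCc1[c:9](C)[n:6][n:7][cH:1][c:10]1C(=O)OC.[N:8]#[N:2]`: what breaks here, and how high is the barrier?

The forecaster's first thought on seeing these structures was that the bridge of N2 and N8 would leave as dinitrogen and that the remaining atoms would stay as a six-membered ring. As drawn, from left to right, this step is a retro-Diels-Alder loss of dinitrogen from the bicyclic adduct of an azine and an alkyne.

Let us read the drawing slowly. The reactant is a bicycle with two bridgehead carbons, C1 and C9. Three bridges of two atoms join them: N7 and N6 with their double bond, N2 and N8 with theirs, and C10 with the ethyl-bearing ring carbon, also doubly bonded. C9 carries a methyl group. C1 carries one hydrogen, and its neighbour C10 carries the ester group. The two bonds that break are C9-N2 and N8-C1. The ring of C9, N6, N7, C1, C10 and the ethyl-bearing carbon remains as the product ring, and N2 and N8 leave as a molecule of their own, joined by a triple bond.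

The forecaster reasoned that both products would bring strong stabilisation, so the step should release a great deal of energy. It reasoned that the transition state should then sit early. It expected the breaking bonds to be stretched only moderately past their reactant lengths. The forecaster concluded that the driving force of forming the aromatic ring should keep the barrier low. The forecaster argued that the more substituted C9 would support partial positive character better. It reasoned that the ester group next to C1 would make that end more reluctant to let go. It expected C9-N2 to be stretched further than N8-C1, with both bonds only partly broken.

Now let us follow the calculation, one question at a time, and begin with the distances. The path starts with C9-N2 at 1.53 Å at the reactant end of the path and reaches C9-N2 at 1.71 Å at the transition state. The forecast of 1.98 Å for C9-N2 came out 0.27 Å too long. The partner bond stands at N8-C1 at 1.52 Å at the reactant end of the path, and the path carries it to N8-C1 at 1.67 Å at the transition state. On this distance, the forecast of 1.86 Å for N8-C1 came out 0.19 Å too long.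

How far has the bonding changed at that point? The bond orders are of Wiberg's kind, in the IAO basis and the charges are IAO charges, at B3LYP-D3(BJ)/def2-SVP. The two breaking bonds come with a C9-N2 bond order of 0.67 at the transition state and an N8-C1 bond order of 0.71. The two nitrogen pairs show an N2-N8 bond order of 2.21 and an N7-N6 bond order of 1.82. Within the ring that stays, the account goes on with a C9-N6 bond order of 1.03, a C1-N7 bond order of 1.04 and a C1-C10 bond order of 1.07. Along the path the bonds change in one stage. Each breaking bond can now be set against its two ends. C9-N2 has made 25% of its change in bond order at the transition state, and N8-C1 has made 22% of its change in bond order. On average the two breaking bonds stand at 24% of their change in bond order. The blind forecast that the transition state would be early holds: this is an early transition state.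

That leaves the energies, which were the second half of your question. Barriers are counted from the minimum at the reactant end of the path; unless something else is named they are given in electronic energy, in the gas phase, at ωB97X-D/def2-TZVP//B3LYP-D3(BJ)/def2-SVP. The whole step comes with a -60.6 kcal/mol reaction energy in electronic energy between the minima at the two ends of the path at ωB97X-D/def2-TZVP//B3LYP-D3(BJ)/def2-SVP in the gas phase. A continuum medium can be tried next. Going from the gas phase to the SMD (solvation model based on density) continuum model of acetonitrile at B3LYP-D3(BJ)/def2-SVP, in electronic energy, moves the barrier, counted from the reactant at its lowest located minimum, by 0.3 kcal/mol, which counts as about the same. The other medium gives a like answer in form. Going from the gas phase to the SMD (solvation model based on density) continuum model of toluene at B3LYP-D3(BJ)/def2-SVP, in electronic energy, moves the barrier, counted from the reactant at its lowest located minimum, by 0.1 kcal/mol, which counts as about the same. For the height itself, with the saddle point and the minima on both sides kept as optimised at B3LYP-D3(BJ)/def2-SVP, the barrier in electronic energy above the minimum at the reactant end of the path in the gas phase comes to 1.3 kcal/mol at B3LYP-D3(BJ)/def2-SVP, 1.2 kcal/mol at B3LYP/6-31G(d), 2.0 kcal/mol at M06-2X/6-31G(d), 2.5 kcal/mol at ωB97X-D/6-311+G(d,p) and 2.4 kcal/mol at ωB97X-D/def2-TZVP. The blind forecast of 12.0 kcal/mol for the barrier in electronic energy above the minimum at the reactant end of the path at ωB97X-D/def2-TZVP//B3LYP-D3(BJ)/def2-SVP in the gas phase came out 9.6 kcal/mol too high.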